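Student: What does this molecule do when it closes, atom by atom?

Tutor: Let us start from the drawing and the groups it puts on the reacting atoms: `C[C:1](=[O:7])[CH-:3][N+:6]#[C:8]C1CCC1>>C[c:1]1[o:7][c:8](C2CCC2)[n:6][cH:3]1`. The step drawn here, read from left to right, is a ring closure of a C-acyl nitrile ylide to an oxazole. On the left, C1 is a carbonyl carbon: it carries a methyl group, a double bond to O7 and a single bond to C3. C3 bears one hydrogen and the formal negative charge, and it is joined to N6. N6 has the formal positive charge and a triple bond to C8. C8 carries a cyclobutyl group, a four-membered carbon ring joined through one of its carbons. The chain of O7, C1, C3, N6 and C8 has O7 at one end and C8 at the other. Between these two ends the new bond C8-O7 forms. C1-O7 drops to a single bond. C3-C1 rises to a double bond. C8-N6 goes from a triple bond to a double bond. The product on the right is a five-membered ring of three carbons, one oxygen and one nitrogen, and as drawn it carries no formal charge.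

The zero of every barrier is the reactant at its lowest located minimum; every structure stays as optimised in the gas phase; a solvent model changes the energy alone; the barriers told here are electronic energies, all at B3LYP-D3(BJ)/def2-SVP. From the gas phase to a conductor-like polarizable continuum model of toluene this step's barrier goes from 3.3 kcal/mol to 3.1 kcal/mol; the shift with the change of medium is -0.2 kcal/mol. Looking at all 38 counted steps of this class, the barrier shifts by a median of +0.6 kcal/mol, in eight of ten steps by +0.3 kcal/mol to +0.9 kcal/mol; this step is one of the counted; it lies below that span. When a further step of the class is taken up, the estimate of the barrier in the conductor-like model of toluene is the value in the gas phase plus 0.6 kcal/mol; the margin on that is 0.3 kcal/mol, the span's greatest distance from the median; such a margin leaves the continuum model's own error aside. For the step at hand, 3.3 kcal/mol plus 0.6 kcal/mol gives 3.9 kcal/mol, and the calculation in the conductor-like model of toluene has 3.1 kcal/mol; the gap, 0.8 kcal/mol, lies outside the margin; without the 0.6 kcal/mol of the rule the gap is 0.2 kcal/mol, the smaller of the two: here the 0.6 kcal/mol takes the estimate further off.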